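The forecaster thought at once of a ring contraction. I start there too, with the structures in front of me. The reactant is `C[C:3]1=[C:8](N)C[CH:6](C)[C:1]1=O`, the product is `C[C:3](=[C:1]=O)[C:8]1(N)C[CH:6]1C`.

I read the bonds off the drawing. C6 carries a methyl group and is bonded to the carbonyl carbon C1. C8 carries the amino group. C3 carries a methyl group and sits between C1 and C8. In the product C6 is bonded to C8. So C6-C1 breaks and C6-C8 forms. A three-membered ring closes at C8. C1 and its oxygen are left outside that ring, attached to C3 alone. C1-C3 rises to a double bond. C8-C3 drops to a single bond. The reacting atoms C6, C1, C3 and C8 make a ring of four atoms at the saddle point.

Now the forecast. The forecaster pictured a shift of the saturated carbon C6 from one end of the three-carbon unit to the other. It reasoned that such a thermal shift should be intrinsically difficult. It reasoned that a single-step path would need a stretched transition state. The forecaster argued that the methyl group on C6 would steady the migrating carbon somewhat. It thought the amino group would make C6-C1 somewhat easier to stretch, but it expected a cost for bonding at the carbon that bears the nitrogen. The forecaster judged the product to be clearly higher in energy than the reactant. It concluded that the transition state should therefore be late, and that it should look like the product. It expected a high barrier. It expected the new bond to be the shorter of the two at the saddle point.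

I move to the calculation, geometry before energy. At the reactant end the calculation gives a C6-C1 distance of 1.54 Å at the reactant end of the path. At the other end it gives a C6-C8 distance of 1.53 Å at the product end of the path. Those are my reference lengths. At the saddle point it gives 1.94 Å for C6-C8 and 2.23 Å for C6-C1 at the transition state. The mode that crosses the saddle has a single imaginary frequency of 477i cm-1.

How far have the bonds changed there? I need a definition: by bond order is meant the Wiberg bond order in the IAO basis, by charge the IAO charge, at B3LYP-D3(BJ)/def2-SVP. With that settled, C6-C8 has made 47% of its change in bond order at the transition state, and C6-C1 has made 69% of its change in bond order. On the pair, the two forming and breaking bonds have made 58% of their change in bond order on average. As for the course of the path, along the path the bonds change in one stage.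

Now the energy. I fix the convention: energies are given in electronic energy at M06-2X/def2-TZVP//B3LYP-D3(BJ)/def2-SVP in the gas phase, unless something else is named, and a barrier is counted from the minimum at the reactant end of the path. The calculation gives a 76.4 kcal/mol barrier in electronic energy above the minimum at the reactant end of the path at M06-2X/def2-TZVP//B3LYP-D3(BJ)/def2-SVP in the gas phase. For the step as a whole it gives a reaction energy of 44.6 kcal/mol in electronic energy between the minima at the two ends of the path at M06-2X/def2-TZVP//B3LYP-D3(BJ)/def2-SVP in the gas phase.

I go through the verdicts one at a time. On the forming bond: the blind forecast of 2.02 Å for C6-C8 at the transition state came out 0.08 Å too long, which counts as a hit. On the breaking bond: the forecast of 2.20 Å for C6-C1 came out 0.03 Å too short, which counts as a hit. On the position of the saddle point: the blind forecast that the transition state would be late does not hold: the transition state is central. On the barrier: the blind forecast of 50.0 kcal/mol for the barrier in electronic energy above the minimum at the reactant end of the path at M06-2X/def2-TZVP//B3LYP-D3(BJ)/def2-SVP in the gas phase came out 26.4 kcal/mol too low.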